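Let us start with what sits around the reacting atoms in `C[CH2:9][OH:5].COc1ccccc1[C:6](C)=[O:7]>>C[CH:9]=[O:5].COc1ccccc1[C@@H:6](C)[OH:7]`. C9 carries a methyl group, the hydroxyl oxygen O5 and the hydrogen H9, and O5 carries H5. C6 carries a methyl group, the doubly bonded O7 and an aromatic ring, and that ring has a methoxy group on the carbon next to the one bonded to C6. Reading across the arrow, we see H9 move from C9 to C6 and H5 move from O5 to O7. Two bonds form, H9-C6 and H5-O7, and two break, H9-C9 and O5-H5. C9-O5 rises to a double bond and C6-O7 drops to a single bond.

The step drawn here, read from left to right, is an uncatalysed transfer of two hydrogens from an alcohol to a carbonyl group.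

We have the saddle point and the minima on both sides as optimised at B3LYP-D3(BJ)/def2-SVP in gas phase, and every other level on our board is a single point on those geometries. What does each of those levels do to the barrier of this one saddle point? And what does each do to the reaction energy?

Unless something else is named, barriers are counted from the separated molecules and given in electronic energy, in the gas phase, at B3LYP-D3(BJ)/def2-SVP.

We begin by changing the basis set and keeping the functional, and with B3LYP-D3(BJ)/def2-SVP as the reference, B3LYP-D3(BJ)/6-31G(d)//B3LYP-D3(BJ)/def2-SVP gives a barrier, counted from the separated molecules, that is 3.4 kcal/mol higher, in electronic energy in the gas phase. Now we change the functional and keep the basis set of the geometry, and with B3LYP-D3(BJ)/def2-SVP as the reference, PBE0-D3(BJ)/def2-SVP//B3LYP-D3(BJ)/def2-SVP gives a barrier, counted from the separated molecules, that is 2.4 kcal/mol lower, in electronic energy in the gas phase. We give that same functional its other basis set, and with B3LYP-D3(BJ)/def2-SVP as the reference, PBE0-D3(BJ)/def2-TZVP//B3LYP-D3(BJ)/def2-SVP gives a barrier, counted from the separated molecules, that is 1.1 kcal/mol higher, in electronic energy in the gas phase. Two levels remain on the board, and both use the basis set we have just reached. For the first of them, with B3LYP-D3(BJ)/def2-SVP as the reference, ωB97M-V/def2-TZVP//B3LYP-D3(BJ)/def2-SVP gives a barrier, counted from the separated molecules, that is 7.5 kcal/mol higher, in electronic energy in the gas phase. For the second, with B3LYP-D3(BJ)/def2-SVP as the reference, ωB97X-D/def2-TZVP//B3LYP-D3(BJ)/def2-SVP gives a barrier, counted from the separated molecules, that is 6.8 kcal/mol higher, in electronic energy in the gas phase.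

Now we write up the barriers themselves, in that same order, with the geometry's own level at the head. The barrier in electronic energy above the separated molecules in the gas phase, always with the saddle point and the minima on both sides as optimised at B3LYP-D3(BJ)/def2-SVP, comes to 20.7 kcal/mol at B3LYP-D3(BJ)/def2-SVP, 24.1 kcal/mol at B3LYP-D3(BJ)/6-31G(d), 18.3 kcal/mol at PBE0-D3(BJ)/def2-SVP, 21.8 kcal/mol at PBE0-D3(BJ)/def2-TZVP, 28.2 kcal/mol at ωB97M-V/def2-TZVP and 27.5 kcal/mol at ωB97X-D/def2-TZVP.

Last, we turn to the two sides of the arrow. The calculation gives a 3.7 kcal/mol reaction energy between the separate, relaxed molecules of the two sides, in electronic energy at B3LYP-D3(BJ)/def2-SVP in the gas phase. Next on the board stand a 4.1 kcal/mol reaction energy between the separate, relaxed molecules of the two sides, in electronic energy at B3LYP-D3(BJ)/6-31G(d)//B3LYP-D3(BJ)/def2-SVP in the gas phase and a 3.7 kcal/mol reaction energy between the separate, relaxed molecules of the two sides, in electronic energy at PBE0-D3(BJ)/def2-SVP//B3LYP-D3(BJ)/def2-SVP in the gas phase. Then we write a 3.6 kcal/mol reaction energy between the separate, relaxed molecules of the two sides, in electronic energy at PBE0-D3(BJ)/def2-TZVP//B3LYP-D3(BJ)/def2-SVP in the gas phase and a 2.3 kcal/mol reaction energy between the separate, relaxed molecules of the two sides, in electronic energy at ωB97M-V/def2-TZVP//B3LYP-D3(BJ)/def2-SVP in the gas phase. The column ends with a 2.7 kcal/mol reaction energy between the separate, relaxed molecules of the two sides, in electronic energy at ωB97X-D/def2-TZVP//B3LYP-D3(BJ)/def2-SVP in the gas phase.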